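The two partners can be read directly from their drawings. The azide `Fc1ccc([N:5]=[N+:9]=[N-:6])cc1` is a chain of three nitrogens: N5 bears the fluorophenyl ring, N9 stands in the middle with the formal positive charge, and N6 is the terminal atom with the formal negative charge. The alkene `C/[CH:7]=[CH:2]/CC#N` has a trans double bond between C7 and C2. C7 bears a methyl group and C2 bears a cyanomethyl group, whose cyano group stands one carbon away from the double bond.

Either end of the azide can meet either alkene carbon, and this gives the fork. Path 1 is drawn as `Fc1ccc([N:5]=[N+:9]=[N-:6])cc1.C/[CH:7]=[CH:2]/CC#N>>C[C@@H:7]1[N:5](c2ccc(F)cc2)[N:9]=[N:6][C@H:2]1CC#N`: N5-C7 and N6-C2 form. Path 2 is drawn as `Fc1ccc([N:5]=[N+:9]=[N-:6])cc1.C/[CH:7]=[CH:2]/CC#N>>C[C@H:7]1[N:6]=[N:9][N:5](c2ccc(F)cc2)[C@@H:2]1CC#N`: N5-C2 and N6-C7 form. On both paths C7-C2 drops to a single bond, N5-N9 drops to a single bond, and the atoms N5, N9, N6, C2 and C7 close a five-membered ring. In the product of path 1 the methyl-bearing C7 is bonded to the aryl-bearing N5, and the cyanomethyl-bearing C2 is bonded to N6. In the product of path 2 the cyanomethyl-bearing C2 is bonded to N5, and the methyl-bearing C7 is bonded to N6.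

From the structures one would expect the alkene to behave much like an ordinary dialkyl alkene, with a weak electronic bias at most. The forecaster reasoned that the groups beside the aryl ring should then decide. On path 1 the methyl group would stand beside that ring. On path 2 the longer cyanomethyl group would press against the ring and should raise the barrier. The forecaster argued that the pull of the cyano group would mildly favour path 1 through attack by N6 at C2. The forecaster expected that path 1 would have the lower barrier.

Unless something else is named, barriers are counted from the separated molecules and given in electronic energy, in the gas phase, at ωB97M-V/def2-TZVP//B3LYP-D3(BJ)/def2-SVP. The blind forecast that path 1 would have the lower barrier does not hold: the barrier in electronic energy above the separated molecules at ωB97M-V/def2-TZVP//B3LYP-D3(BJ)/def2-SVP in the gas phase on path 2, 19.3 kcal/mol, and that on path 1, 19.5 kcal/mol, are about the same.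

What do the two saddle points look like? At each transition state the reacting atoms form a ring of five atoms. By bond order is meant the Wiberg bond order in the IAO basis, by charge the IAO charge, at B3LYP-D3(BJ)/def2-SVP. The transition state is early in both paths, and the two paths are about the same in the mean share of their change in bond order that the two forming bonds have made, the charge on N5 and the synchronicity, all at the transition state.

The pairing of the atoms is what separates the two saddle points, and the charges on N6, C2 and C7 can be set side by side. Path 1, which pairs N6 with C2, carries -0.17 e on N6 at the transition state of path 1, -0.14 e on C2 and -0.08 e on C7. Path 2, which pairs N6 with C7, carries -0.15 e on N6 at the transition state of path 2, -0.12 e on C7 and -0.10 e on C2.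

For the closed rings, the reaction energy in electronic energy between the separate, relaxed molecules of the two sides at ωB97M-V/def2-TZVP//B3LYP-D3(BJ)/def2-SVP in the gas phase on path 2, -31.1 kcal/mol, and that on path 1, -31.6 kcal/mol, are about the same. The geometry optimisations supply another pair of barriers, and the barrier in electronic energy above the separated molecules at B3LYP-D3(BJ)/def2-SVP in the gas phase on path 2, 13.0 kcal/mol, and that on path 1, 13.0 kcal/mol, are about the same.

On the gap between the two paths, the barrier in electronic energy above the separated molecules at ωB97M-V/def2-TZVP//B3LYP-D3(BJ)/def2-SVP in the gas phase of path 1 and that of path 2 lie 0.2 kcal/mol apart, which counts as about the same. Path 2 and path 1 lie too close to name a winner.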